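`O=[C:6]=[CH:4]Br.CC(C)(C)C[CH:9]=[O:1]>>CC(C)(C)C[C@@H:9]1[C@@H:4](Br)[C:6](=O)[O:1]1`

`O=[C:6]=[CH:4]F.CC(C)(C)C[CH:9]=[O:1]>>CC(C)(C)C[C@H:9]1[C@H:4](F)[C:6](=O)[O:1]1`

The two reactions shown share their class: either one, taken from left to right as drawn, is a [2+2] cycloaddition of a ketene with a carbonyl compound to a beta-lactone.

The single change between the two structures is the group on C4: the bromo member has a bromo group there, the fluoro member a fluoro group. On the left-hand side of each reaction stand two separate molecules. One is a ketene, in which C6 is doubly bonded to its oxygen and to C4, and C4 carries a hydrogen and the changed group. The other is an aldehyde, the same in both members, with a neopentyl chain and a hydrogen on C9 and a double bond from C9 to O1. On the right-hand side of each reaction stands one molecule, a beta-lactone with a four-membered ring. That ring runs through C4, C6, O1 and C9. The right-hand side has two new bonds, C4-C9 and C6-O1. C4-C6 drops to a single bond, and C9-O1 drops to a single bond. The changed group stands on C4 on both sides, on the ketene carbon at the left and on the ring carbon between C6 and C9 at the right, directly on an atom whose bonds change.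

A difference of 1.0 kcal/mol or less is too close to call; above that, the lower reaction energy is the more negative or less positive one; the level B3LYP-D3(BJ)/def2-SVP and electronic energy are common to the four reaction energies; one definition serves both members: right-hand side less left-hand side, taken between the separate, relaxed molecules of the two sides; the structures of reactants and products were optimised once, in the gas phase, and both media use them.

For the reaction energy in the gas phase the calculation returns -37.5 kcal/mol for the bromo member and -45.5 kcal/mol for the fluoro member; the difference comes to 8.0 kcal/mol, and the lower value belongs to the fluoro member.

In a conductor-like polarizable continuum model of acetonitrile the reaction energy of the bromo member is -37.9 kcal/mol and that of the fluoro member -45.9 kcal/mol; the difference comes to 8.0 kcal/mol, and the lower value belongs to the fluoro member.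

Run the fluoro member's reaction forwards and the bromo member's backwards, on paper: the energy of that exchange is the fluoro member's reaction energy less the bromo member's.

The bromo member's reaction energy shifts by -0.4 kcal/mol between the gas phase and the conductor-like model of acetonitrile; the fluoro member's shifts by -0.4 kcal/mol: the difference stays at -8.0 kcal/mol, the same to the tenth.

The count for this class covers 461 pairs built from 357 reactions: signs aside, the median is 0.5 kcal/mol for a reaction energy's shift and 0.3 kcal/mol for a difference's change, and 0.8 kcal/mol bounds the change in eight pairs out of ten; for the 393 pairs that can be ranked in the gas phase, the ranking in the conductor-like model of acetonitrile is the same in 383, reversed in none and too close to call in 10; this pair is part of that count.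

If a further pair from the class is to be judged, take the difference as it stands in the gas phase and use that value in the conductor-like model of acetonitrile: eight pairs out of ten stay within 0.8 kcal/mol; the lower member stays the lower in 383 of 393 pairs that can be ranked; for a single reaction energy the median shift is 0.5 kcal/mol, above the difference's 0.3 kcal/mol yet under two times that; whether the continuum model is right in itself, these counts do not say.

The rule holds exactly here: the difference is the same to the tenth at both settings; the ranking is the same both times: the fluoro member lies lower in the gas phase and in the conductor-like model of acetonitrile.

How often such an estimate holds was counted on some computed cases of the class; for further cases it may hold less often.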